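Notes to self on one diazo cycloaddition, starting from the drawings. The diazo compound is `CC[C:5](C)=[N+:6]=[N-:4]`. C5 is its carbon end and carries an ethyl group and a methyl group, N6 is the central nitrogen with the formal plus charge, and N4 is the outer nitrogen with the formal minus charge. The partner is the internal alkyne `C[C:9]#[C:8]CO`. C9 bears a methyl group and C8 bears a hydroxymethyl group, and each alkyne carbon has one saturated carbon substituent and no hydrogen.

What has to happen can be read off as well. C5 and N4 each have to bond to one alkyne carbon, and the product ring has five atoms: C5, N6, N4 and the two alkyne carbons. C5-N6 drops to a single bond and C9-C8 drops to a double bond. C5 ends up with four single bonds, to the ethyl group, the methyl group, N6 and one alkyne carbon.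

The two alkyne ends carry different groups, so the partners can line up in two ways. Path 1 is `CC[C:5](C)=[N+:6]=[N-:4].C[C:9]#[C:8]CO>>CC[C@@:5]1(C)[N:6]=[N:4][C:8](CO)=[C:9]1C`. Here C5-C9 forms and N4-C8 forms, which leaves the hydroxymethyl group on the ring carbon bonded to N4. Path 2 is `CC[C:5](C)=[N+:6]=[N-:4].C[C:9]#[C:8]CO>>CC[C@:5]1(C)[N:6]=[N:4][C:9](C)=[C:8]1CO`. Here C5-C8 forms and N4-C9 forms, and the two groups trade places.

From the structures alone, any preference would have to come from small effects. The forecaster reasoned that C5 should bond to the alkyne carbon with the smaller substituent because C5 already carries two alkyl groups. It thought that the methyl group on C9 would be smaller than the hydroxymethyl group on C8. The forecaster argued that the hydroxymethyl group should draw weakly on C8 and that this should leave C9 as the carbon for a nucleophilic C5 to attack. The forecaster pictured the hydroxyl group of path 1 reaching a developing lone pair on N4, a contact that path 2 would lack. The forecaster expected that path 1 would have the lower barrier.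

The level is ωB97M-V/def2-TZVP//B3LYP-D3(BJ)/def2-SVP in the gas phase and the energies are given in electronic energy, unless something else is named; a barrier is counted from the separated molecules. The blind forecast that path 1 would have the lower barrier does not hold: the barrier in electronic energy above the separated molecules at ωB97M-V/def2-TZVP//B3LYP-D3(BJ)/def2-SVP in the gas phase on path 1, 12.0 kcal/mol, and that on path 2, 12.4 kcal/mol, are about the same.

Now to the saddle points themselves, and one convention to keep in mind for them: the bond orders are of Wiberg's kind, in the IAO basis and the charges are IAO charges, at B3LYP-D3(BJ)/def2-SVP. On path 1 the reacting atoms form a ring of five atoms at the transition state. The optimised structure has lengths of 2.29 Å for C5-C9 and 2.33 Å for N4-C8 at the transition state of path 1. Path 2 has a ring of five reacting atoms as well, and its optimised structure has lengths of 2.32 Å for C5-C8 and 2.30 Å for N4-C9 at the transition state of path 2. How far along are these two saddle points? The transition state is early in both paths.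

Back to the two barriers, for the gap between them: the barrier in electronic energy above the separated molecules at ωB97M-V/def2-TZVP//B3LYP-D3(BJ)/def2-SVP in the gas phase of path 2 and that of path 1 lie 0.4 kcal/mol apart, which counts as about the same. Path 1 and path 2 lie too close to name a winner.

Next, the charges at the saddle points, atom by atom. For the carbon end of the diazo unit, the charge on C5 at the transition state of path 1, 0.04 e, and that at the transition state of path 2, 0.03 e, are about the same. The outer nitrogen carries a charge of -0.14 e on N4 at the transition state of path 1 and a charge of -0.12 e on N4 at the transition state of path 2. On the alkyne carbons, path 1 has a charge of -0.09 e on C9 at the transition state of path 1 and a charge of -0.10 e on C8. Path 2 has a charge of -0.14 e on C8 at the transition state of path 2 and a charge of -0.06 e on C9.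

Then the two products, `CC[C@@]1(C)N=NC(CO)=C1C` and `CC[C@]1(C)N=NC(C)=C1CO`. Setting them side by side, the reaction energy in electronic energy between the separate, relaxed molecules of the two sides at ωB97M-V/def2-TZVP//B3LYP-D3(BJ)/def2-SVP in the gas phase on path 1, -62.1 kcal/mol, and that on path 2, -61.2 kcal/mol, are about the same.

One further pair of barriers is worth keeping in these notes: the barrier in electronic energy above the separated molecules at B3LYP-D3(BJ)/def2-SVP in the gas phase on path 1, 8.3 kcal/mol, is lower than that on path 2, 9.5 kcal/mol.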